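The bonds to be made in `c1cc([C:2](CCC/[CH:4]=[CH:5]/[CH:3]=[CH2:6])=[CH2:9])co1>>c1cc([C@@:2]23CCC[C@@H:4]2[CH:5]=[CH:3][CH2:6][CH2:9]3)co1` are C6-C9, between the two methylene ends, and C4-C2, between the two carbons joined by the tether, and no bond has to be broken outright. The reactant is a triene: C4, C5, C3 and C6 make up its diene, and C2 and C9 its alkene. A chain of three methylene groups is the tether that runs from C2 to C4. C2 carries a furan ring, bonded through a ring carbon that is not next to the oxygen, while C4 carries one hydrogen. The double bonds C5-C4, C6-C3 and C9-C2 each drop to a single bond, and C3-C5 rises to a double bond. The product holds two new rings of carbon, one of six atoms with one double bond and one of five atoms. C2 and C4 stand in both rings; C2 now bears four carbon substituents, the furan ring among them, and C4 bears three and a hydrogen. The path treated here is the cis one: at the saddle point, the two atoms on C2 and C4 that lie in neither ring are on the same side of the C4-C2 bond.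

30 reactions that we have computed ourselves make up a card (the numbers of one class's reactions, counted together) of this reaction's class: each is, as drawn, an intramolecular Diels-Alder reaction; they all start from a triene whose diene and alkene are joined by a three-carbon tether; the card takes, of each reaction, the path that gives a cis ring fusion. Electronic energies throughout, at ωB97M-V/def2-TZVP//B3LYP-D3(BJ)/def2-SVP in the gas phase; barriers are measured from the minimum at the reactant end of the path. 24.3 kcal/mol is the card's median barrier, and 22.5 kcal/mol to 26.8 kcal/mol holds eight of ten of its barriers. With each member left out in turn, the median of the others misses its barrier by 1.3 kcal/mol on the mean and comes within two kcal/mol for 73% of them. Without this reaction in the count the card's median, its estimate, is 24.3 kcal/mol. This reaction's barrier from the calculation itself is 26.9 kcal/mol. The range of eight in ten of the card's barriers has this one at its upper edge, within 0.1 kcal/mol of that end. The estimate is 2.6 kcal/mol too low; this miss is larger than the card's mean error, 1.3 kcal/mol. Of the two forming bonds the card counts, in each reaction, the shorter and the longer; at the saddle point, the shorter forming bond (C6-C9 here) measures 2.11 Å to 2.24 Å in eight of ten of the card's reactions, 2.17 Å by the card's estimate and 2.06 Å in the calculation; the longer forming bond (C4-C2 here) measures 2.26 Å to 2.47 Å in eight of ten of the card's reactions, 2.32 Å by the card's estimate and 2.48 Å in the calculation.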